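Bonds to make and break, read off `COC(=O)c1ccc([C:4]#[N+:6][CH-:7][C:3](C)=[CH2:9])cc1>>COC(=O)c1ccc([C:4]2=[N:6][CH:7]=[C:3](C)[CH2:9]2)cc1`: the one drawn as new is C4-C9, and the other changes are changes of order between atoms that stay bonded. The step drawn here, read from left to right, is a 1,5-electrocyclisation of a C-vinyl nitrile ylide. The reactant `[CH2:9]=[C:3](C)[CH-:7][N+:6]#[C:4]c1ccc(C(=O)OC)cc1` is an open chain of five heavy atoms, C4, N6, C7, C3 and C9, with formal charges in the middle of it: N6 carries the plus, and C7, which bears one hydrogen, carries the minus. C4 is triple-bonded to N6 and bears a benzene ring, and that ring has a methyl ester group at the position opposite C4. C7 is singly bonded to N6 and to C3. C3 bears a methyl group and is double-bonded to C9, a methylene end with two hydrogens. The two ends of the chain are C4 and C9. C4-N6 is drawn triple on the left and drops to a double bond. C3-C9 drops to a single bond. C7-C3 rises to a double bond. What is new in the product `COC(=O)c1ccc([C:4]2=[N:6][CH:7]=[C:3](C)[CH2:9]2)cc1` is a neutral five-membered ring of C4, N6, C7, C3 and C9, in which C4 now bears the benzene ring, N6 and C9. Counted from the reactant at its lowest located minimum: electronic energies, gas phase, geometries from B3LYP-D3(BJ)/def2-SVP throughout. The barrier of this step: 12.6 kcal/mol at B3LYP-D3(BJ)/def2-SVP; 12.2 kcal/mol at B3LYP-D3(BJ)/def2-TZVP; the move, -0.4 kcal/mol. Among the 73 steps of its class computed alike the median move is -0.7 kcal/mol; between -1.1 kcal/mol and -0.4 kcal/mol lie eight of ten: this step lies at the upper edge of that span. What carries over to a next step computed alike is the barrier at B3LYP-D3(BJ)/def2-SVP plus the class's median, with an allowance of 0.4 kcal/mol, as an estimate of the barrier at B3LYP-D3(BJ)/def2-TZVP: eight of ten or more of the counted steps lay inside. This step's own barriers, 12.6 kcal/mol at B3LYP-D3(BJ)/def2-SVP and 12.2 kcal/mol at B3LYP-D3(BJ)/def2-TZVP, differ by 0.4 kcal/mol; the sum with the median, 11.9 kcal/mol, is 0.3 kcal/mol off, within the allowance. This step belongs to the 73 steps counted.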